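Two bonds have to be made in `O=[C:8]=[CH2:4].N#C[C:6]#[CH:5]>>N#C[C:6]1=[CH:5][CH2:4][C:8]1=O`: C4-C5 and C8-C6. No bond is broken outright. C4-C8 drops to a single bond. C6-C5 drops to a double bond. C8 keeps its oxygen and C6 keeps the cyano group. C4, C5, C6 and C8 end up as a ring of four atoms, with C4 as its methylene corner. The step drawn here, read from left to right, is a [2+2] cycloaddition of a ketene with an alkyne to a cyclobutenone.

Now I turn to the barrier. How high does the saddle point stand? Which kind of energy am I quoting when I answer? How far does the answer move when I switch kinds? I fix my convention before I write anything down. What follows is electronic energy at ωB97M-V/def2-TZVP on geometries from B3LYP-D3(BJ)/def2-SVP in the gas phase wherever nothing else is named, with each barrier counted from the separated molecules.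

I begin with the bare figure. My starting point is a 34.8 kcal/mol barrier in electronic energy above the separated molecules at ωB97M-V/def2-TZVP//B3LYP-D3(BJ)/def2-SVP in the gas phase. The saddle point stays the same from here on, and only the kind of energy changes.

Next I write down a 36.2 kcal/mol barrier in electronic energy with zero-point energy above the separated molecules at ωB97M-V/def2-TZVP//B3LYP-D3(BJ)/def2-SVP in the gas phase.

The enthalpy of activation is the heat content of the saddle point minus that of the starting molecules, with vibrational and thermal terms included on both sides. For this step I note a 35.3 kcal/mol barrier in enthalpy above the separated molecules at ωB97M-V/def2-TZVP//B3LYP-D3(BJ)/def2-SVP in the gas phase. Going from electronic energy to enthalpy at B3LYP-D3(BJ)/def2-SVP in the gas phase moves the barrier, counted from the separated molecules, by 0.5 kcal/mol, which counts as about the same.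

Now I take the harmonic treatment and arrive at a 45.5 kcal/mol barrier in free energy (harmonic, 1 atm) above the separated molecules at ωB97M-V/def2-TZVP//B3LYP-D3(BJ)/def2-SVP in the gas phase. Going from electronic energy to free energy (harmonic, 1 atm) at B3LYP-D3(BJ)/def2-SVP in the gas phase raises the barrier, counted from the separated molecules, by 10.7 kcal/mol.

I change the treatment of the low modes and nothing else. That step gives a 45.7 kcal/mol barrier in free energy (low modes after Grimme, 1 atm) above the separated molecules at ωB97M-V/def2-TZVP//B3LYP-D3(BJ)/def2-SVP in the gas phase.

The standard state remains, and I go through it with each treatment in turn. The harmonic line reads a 43.6 kcal/mol barrier in free energy (harmonic, 1 M) above the separated molecules at ωB97M-V/def2-TZVP//B3LYP-D3(BJ)/def2-SVP in the gas phase. The other line carries a 43.8 kcal/mol barrier in free energy (low modes after Grimme, 1 M) above the separated molecules at ωB97M-V/def2-TZVP//B3LYP-D3(BJ)/def2-SVP in the gas phase. Going from electronic energy to free energy (low modes after Grimme, 1 M) at B3LYP-D3(BJ)/def2-SVP in the gas phase raises the barrier, counted from the separated molecules, by 9.0 kcal/mol.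

One question is left: where does the step lead? The ring closes with a reaction energy in electronic energy between the minima at the two ends of the path at B3LYP-D3(BJ)/def2-SVP in the gas phase that comes to -37.7 kcal/mol. The path ends with a reaction energy in electronic energy between the minima at the two ends of the path at ωB97M-V/def2-TZVP//B3LYP-D3(BJ)/def2-SVP in the gas phase that comes to -37.3 kcal/mol.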